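`Clc1ccccc1-c1cccc([C:2]2=[CH:7][C:3](=[O:10])[C:6](=[O:9])[O:4]2)c1`

Bonds to make: none. Bonds to break: O4-C6 and C6-C3, in `Clc1ccccc1-c1cccc([C:2]2=[CH:7][C:3](=[O:10])[C:6](=[O:9])[O:4]2)c1>>Clc1ccccc1-c1cccc([C:2]([CH:7]=[C:3]=[O:10])=[O:4])c1.[C-:6]#[O+:9]`. Reading the left side, the ring has five members: C2, C7, C3, C6 and O4. C6 sits between O4 and C3 and carries O9 as its carbonyl oxygen. With both ring bonds gone, C6 and O9 leave as a separate molecule, `[C-]#[O+]`. The rest opens into the chain `[O:10]=[C:3]=[CH:7][C:2](=[O:4])c1cccc(-c2ccccc2Cl)c1`. In that chain, O4-C2 rises to a double bond, C7-C2 drops to a single bond, and C3-C7 rises to a double bond; in the molecule that leaves, C6-O9 rises to a triple bond. The aryl substituent on C2 stays as drawn on both sides.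

The step drawn here, read from left to right, is a loss of carbon monoxide from a furan-2,3-dione to an alpha-oxoketene.

Things to pin down for myself: how high is the saddle point between these two ends? How does that number move when I change the kind of energy I quote? And where does the path end, measured from the ring?

Convention for these notes: the level is ωB97M-V/def2-TZVP//B3LYP-D3(BJ)/def2-SVP in the gas phase and the energies are given in electronic energy, unless something else is named; a barrier is counted from the reactant at its lowest located minimum. The bare starting figure is a barrier in electronic energy above the reactant at its lowest located minimum at ωB97M-V/def2-TZVP//B3LYP-D3(BJ)/def2-SVP in the gas phase that comes to 28.0 kcal/mol.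

Now the ladder of energy kinds, one rung at a time. Next comes a barrier in electronic energy with zero-point energy above the reactant at its lowest located minimum at ωB97M-V/def2-TZVP//B3LYP-D3(BJ)/def2-SVP in the gas phase that comes to 25.3 kcal/mol. Going from electronic energy to electronic energy with zero-point energy at B3LYP-D3(BJ)/def2-SVP in the gas phase lowers the barrier, counted from the reactant at its lowest located minimum, by 2.7 kcal/mol. The enthalpy rung stands as a barrier in enthalpy above the reactant at its lowest located minimum at ωB97M-V/def2-TZVP//B3LYP-D3(BJ)/def2-SVP in the gas phase that comes to 25.9 kcal/mol. Going from electronic energy to enthalpy at B3LYP-D3(BJ)/def2-SVP in the gas phase lowers the barrier, counted from the reactant at its lowest located minimum, by 2.0 kcal/mol.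

The free energy of activation is the free-energy difference between the saddle point and the reactant minimum, the quantity that enters the rate constant in transition state theory.

The harmonic treatment gives a barrier in free energy (harmonic, 1 atm) above the reactant at its lowest located minimum at ωB97M-V/def2-TZVP//B3LYP-D3(BJ)/def2-SVP in the gas phase that comes to 24.4 kcal/mol. Going from electronic energy to free energy (harmonic, 1 atm) at B3LYP-D3(BJ)/def2-SVP in the gas phase lowers the barrier, counted from the reactant at its lowest located minimum, by 3.6 kcal/mol. Low modes are the next choice, and the calculation has a barrier in free energy (low modes after Grimme, 1 atm) above the reactant at its lowest located minimum at ωB97M-V/def2-TZVP//B3LYP-D3(BJ)/def2-SVP in the gas phase that comes to 24.6 kcal/mol. Going from electronic energy to free energy (low modes after Grimme, 1 atm) at B3LYP-D3(BJ)/def2-SVP in the gas phase lowers the barrier, counted from the reactant at its lowest located minimum, by 3.4 kcal/mol.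

Final switch on the ladder: the standard state. The harmonic route now gives a barrier in free energy (harmonic, 1 M) above the reactant at its lowest located minimum at ωB97M-V/def2-TZVP//B3LYP-D3(BJ)/def2-SVP in the gas phase that comes to 24.4 kcal/mol. The route with Grimme's low modes gives a barrier in free energy (low modes after Grimme, 1 M) above the reactant at its lowest located minimum at ωB97M-V/def2-TZVP//B3LYP-D3(BJ)/def2-SVP in the gas phase that comes to 24.6 kcal/mol.

Last question, then: where does the step lead? This step has a reaction energy of 18.9 kcal/mol in electronic energy between the minima at the two ends of the path at B3LYP-D3(BJ)/def2-SVP in the gas phase. It also has a reaction energy of 12.2 kcal/mol in electronic energy between the minima at the two ends of the path at ωB97M-V/def2-TZVP//B3LYP-D3(BJ)/def2-SVP in the gas phase.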